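`FC(F)(F)[C:5]1=[C:6](C(F)(F)F)[C@@:8]2(c3ccco3)O[C@@H:2]1[CH:4]=[CH:9]2`

Groups at the reacting atoms, straight from the drawing: C5 and C6 each carry a trifluoromethyl group, C8 carries a furan ring attached through the carbon next to that ring's oxygen, and C2, C4 and C9 each carry one hydrogen. The step as drawn: `FC(F)(F)[C:5]1=[C:6](C(F)(F)F)[C@@:8]2(c3ccco3)O[C@@H:2]1[CH:4]=[CH:9]2>>FC(F)(F)[c:5]1[c:6](C(F)(F)F)[c:8](-c2ccco2)o[cH:2]1.[CH:9]#[CH:4]`. The step drawn here, read from left to right, is a retro-Diels-Alder loss of an alkyne from a 7-oxanorbornadiene to a furan.

The reactant is a bicycle with C2 and C8 as its bridgeheads. Three bridges run between them: the lone oxygen, the pair C5 and C6 joined by a double bond, and the pair C4 and C9 joined by a double bond as well. C2 is bonded to C5, C4, the oxygen and its hydrogen; C8 is bonded to C6, C9, the oxygen and the furan ring. The trifluoromethyl groups both stand on the C5 and C6 bridge, and the C4 and C9 bridge carries hydrogens alone.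

Reading across the arrow, two bonds break: C8-C9 and C2-C4. These are the two bonds that tie the hydrogen-bearing bridge to the bridgeheads, and that bridge leaves as the alkyne `[CH:9]#[CH:4]`. C4-C9, a double bond in the reactant, is a triple bond there, with one hydrogen still on each carbon. In the same step, C5-C2 rises to a double bond, C8-C6 rises to a double bond and C6-C5 drops to a single bond. New in `FC(F)(F)[c:5]1[cH:2]o[c:8](-c2ccco2)[c:6]1C(F)(F)F` is a second furan ring, built from the oxygen, C2, C5, C6 and C8, with C8 now bearing the original furan ring through a single bond.

Barriers from the reactant at its lowest located minimum, in electronic energy, in the gas phase, on geometries optimised at B3LYP-D3(BJ)/def2-SVP. The barrier of this step: 35.3 kcal/mol at M06-2X/def2-TZVP; 39.9 kcal/mol at ωB97M-V/def2-TZVP; the move, +4.6 kcal/mol. The 193 steps of its class computed alike show +3.8 kcal/mol in the median for that change, eight of ten between +3.3 kcal/mol and +4.4 kcal/mol: this step lies over the upper end of that span. Add the class's median to a barrier at M06-2X/def2-TZVP: in eight of ten or more of these steps the sum lay within 0.6 kcal/mol of the barrier at ωB97M-V/def2-TZVP; on a next step of the class allow for as much. This step's own sum, 39.1 kcal/mol, misses its barrier at ωB97M-V/def2-TZVP by 0.8 kcal/mol: more than the allowance; without the median added the miss is 4.6 kcal/mol; this step is one of the 193 steps counted.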